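What happens to the atoms along the path when these two molecules react?

Let us start with the drawing itself: `C/[N+:5]([CH2-:1])=[CH:8]/[C:9](C)=O.FC(F)[C:2]#[CH:7]>>C[N:5]1[CH2:1][CH:7]=[C:2](C(F)F)[C@H:8]1[C:9](C)=O`

On the left stand two molecules. In the first, N5 carries a methyl group and a formal positive charge. It is bonded to C1, a methylene end with a formal negative charge, and it is drawn with a double bond to C8. C8 holds one hydrogen and is joined to C9, the carbonyl carbon of an acetyl group. So N5 stands between C1 and C8, and the acetyl group sits on C8. In the second molecule, C2 and C7 are joined by a triple bond. C7 is the terminal carbon and holds a hydrogen, while C2 carries the difluoromethyl group.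

Now compare the right side of the drawing. C8-C2 is a new bond, and C1-C7 is a new bond: two bonds form and none breaks. The product as drawn holds a five-membered ring. Its ring atoms, in order, are N5, C1, C7, C2 and C8. C2-C7 is drawn there as a double bond, and N5-C8 as a single bond. The acetyl group is still on C8, the difluoromethyl group is still on C2, and C8 is drawn as a stereocentre.

The step drawn here, read from left to right, is a 1,3-dipolar cycloaddition of an azomethine ylide to an alkyne.

For the numbers to come, the level is B3LYP-D3(BJ)/def2-SVP in the gas phase, the energies are given in electronic energy and a barrier is counted from the complex of the two partners, unless something else is named. Also, the bond orders are of Wiberg's kind, in the IAO basis. The path has a single stage.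

Let us walk along it from the reactant end. Look at the pairs of atoms that the new bonds join, C8 with C2 and C1 with C7. 2% of the way along the stretch of the path in which the bonds change, the electronic energy at B3LYP-D3(BJ)/def2-SVP in the gas phase lies 3.7 kcal/mol above the complex of the two partners; C8-C2 measures 2.81 Å (bond order 0.06), C1-C7 measures 2.73 Å (0.08).

How high is the barrier? The calculation finds a 6.4 kcal/mol barrier at B3LYP-D3(BJ)/def2-SVP in the gas phase, in electronic energy, above the complex of the two partners, and beside it stands a 7.7 kcal/mol barrier at ωB97M-V/def2-TZVP//B3LYP-D3(BJ)/def2-SVP in the gas phase, in electronic energy, above the complex of the two partners.

Where does the transition state lie? The transition state lies at 28% of the stretch of the path in which the bonds change.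

Is that an early or a late transition state? Early or late is judged here by the bond orders: on average the two forming bonds have come 20% of their way at the transition state (early under 40%, late over 60%), which makes it early; the place on the way, in per cent of the stretch, is a second measure.

Now take the same pairs of atoms, C8 with C2 and C1 with C7, once more. 99% of the way along the stretch of the path in which the bonds change, the electronic energy at B3LYP-D3(BJ)/def2-SVP in the gas phase lies 49.5 kcal/mol below the complex of the two partners; C8-C2 measures 1.60 Å (bond order 0.91), C1-C7 measures 1.54 Å (0.99).

The point at 99% of that stretch is not the path's end: its energy stands 12.7 kcal/mol above the minimum at the product end of the path. The step has a -62.2 kcal/mol reaction energy at B3LYP-D3(BJ)/def2-SVP in the gas phase, in electronic energy, between the minima at the two ends of the path.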